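In the reaction as drawn, `FC(F)(F)[C:3]([CH:7]=[CH2:8])=[CH2:9].O=C[C:6](F)=[CH2:2]>>O=C[C@:6]1(F)[CH2:8][CH:7]=[C:3](C(F)(F)F)[CH2:9][CH2:2]1`, C3 bears a trifluoromethyl group and C6 bears a fluorine atom and a formyl group, while C8, C9 and C2 are bare methylene ends. As drawn, from left to right, this step is a Diels-Alder reaction. C8-C6 and C9-C2 form, and they close a six-membered ring. C7-C3 rises to a double bond, while C8-C7, C3-C9 and C6-C2 each drop to a single bond. The transition state under discussion has the exo arrangement, with the formyl group as reference, and the s-cis form of the carbonyl group on C6.

From these structures the forecaster reasoned that the aldehyde group would activate the dienophile and lower the barrier relative to an unsubstituted alkene. It reasoned that the fluorine on C6 would work against that activation. The forecaster expected the trifluoromethyl group to draw electron density from the diene and weaken the electronic match between the partners. It concluded that the barrier would be set by the balance of these effects. For the overall energy, the forecaster reasoned that trading two pi bonds for two sigma bonds would make the step exothermic. It expected the new fully substituted centre at C6 to take back a part of that gain.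

For the numbers that follow, energies are given in electronic energy at ωB97M-V/def2-TZVP//B3LYP-D3(BJ)/def2-SVP in the gas phase and a barrier is counted from the separated molecules, unless something else is named. The calculation finds a 16.4 kcal/mol barrier at ωB97M-V/def2-TZVP//B3LYP-D3(BJ)/def2-SVP in the gas phase, in electronic energy, above the separated molecules for this saddle point. The blind forecast of 21.0 kcal/mol for the barrier in electronic energy above the separated molecules at ωB97M-V/def2-TZVP//B3LYP-D3(BJ)/def2-SVP in the gas phase proved 4.6 kcal/mol too high.

Zero-point energy is the vibrational energy that molecules retain even at absolute zero. With that term included, the climb comes out as a 17.9 kcal/mol barrier at ωB97M-V/def2-TZVP//B3LYP-D3(BJ)/def2-SVP in the gas phase, in electronic energy with zero-point energy, above the separated molecules. The enthalpy counterpart is a 17.3 kcal/mol barrier at ωB97M-V/def2-TZVP//B3LYP-D3(BJ)/def2-SVP in the gas phase, in enthalpy, above the separated molecules. Free energy comes next, with a 29.9 kcal/mol barrier at ωB97M-V/def2-TZVP//B3LYP-D3(BJ)/def2-SVP in the gas phase, in free energy (harmonic, 1 atm), above the separated molecules. Treating the low modes after Grimme gives a 31.2 kcal/mol barrier at ωB97M-V/def2-TZVP//B3LYP-D3(BJ)/def2-SVP in the gas phase, in free energy (low modes after Grimme, 1 atm), above the separated molecules. A change of standard state brings a 28.0 kcal/mol barrier at ωB97M-V/def2-TZVP//B3LYP-D3(BJ)/def2-SVP in the gas phase, in free energy (harmonic, 1 M), above the separated molecules and a 29.3 kcal/mol barrier at ωB97M-V/def2-TZVP//B3LYP-D3(BJ)/def2-SVP in the gas phase, in free energy (low modes after Grimme, 1 M), above the separated molecules.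

Now the level of theory. The barrier in electronic energy above the separated molecules in the gas phase, always with the saddle point and the minima on both sides as optimised at B3LYP-D3(BJ)/def2-SVP, comes to 8.7 kcal/mol at B3LYP-D3(BJ)/def2-SVP, 16.5 kcal/mol at B3LYP/6-31G(d), 13.9 kcal/mol at M06-2X/6-311+G(d,p), 7.0 kcal/mol at PBE0-D3(BJ)/def2-SVP and 16.4 kcal/mol at ωB97M-V/def2-TZVP. Three shifts relate these values to the level of the geometries. Going from B3LYP-D3(BJ)/def2-SVP to B3LYP/6-31G(d)//B3LYP-D3(BJ)/def2-SVP, in electronic energy in the gas phase, raises the barrier, counted from the separated molecules, by 7.8 kcal/mol. Going from B3LYP-D3(BJ)/def2-SVP to M06-2X/6-311+G(d,p)//B3LYP-D3(BJ)/def2-SVP, in electronic energy in the gas phase, raises the barrier, counted from the separated molecules, by 5.2 kcal/mol. In the remaining case, going from B3LYP-D3(BJ)/def2-SVP to PBE0-D3(BJ)/def2-SVP//B3LYP-D3(BJ)/def2-SVP, in electronic energy in the gas phase, lowers the barrier, counted from the separated molecules, by 1.7 kcal/mol.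

The path ends with a -48.6 kcal/mol reaction energy at ωB97M-V/def2-TZVP//B3LYP-D3(BJ)/def2-SVP in the gas phase, in electronic energy, between the minima at the two ends of the path. The geometry's own level gives a -45.2 kcal/mol reaction energy at B3LYP-D3(BJ)/def2-SVP in the gas phase, in electronic energy, between the minima at the two ends of the path. The step also has a -52.6 kcal/mol reaction energy at ωB97M-V/def2-TZVP//B3LYP-D3(BJ)/def2-SVP in the gas phase, in electronic energy, between the separate, relaxed molecules of the two sides. The blind forecast of -39.0 kcal/mol for the reaction energy in electronic energy between the separate, relaxed molecules of the two sides at ωB97M-V/def2-TZVP//B3LYP-D3(BJ)/def2-SVP in the gas phase proved 13.6 kcal/mol too high.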